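`[H]/N=C(\N)[CH-:1][O+:8]=[CH2:7].C[CH2:3]C`

Study note to self, structures first. C1 carries one hydrogen and a formal negative charge. On one side it is bonded to a carbon that holds an amino group and an imine group; on the other side it is bonded to O8. O8 bears a formal positive charge and is doubly bonded to C7, a methylene end with nothing else on it. The second partner is propane, and its central carbon C3 is the reacting one: two methyl groups sit on C3, along with H3 and one other hydrogen. Neither partner has a ring as drawn.

The reaction as drawn: `[H]/N=C(\N)[CH-:1][O+:8]=[CH2:7].C[CH2:3]C>>[H]/N=C(\N)[CH2:1][O:8][CH2:7][CH:3](C)C`.

Reading across the arrow, H3 moves from C3 to C1, so C3-H3 breaks and C1-H3 forms. C3-C7 forms as well, and C7-O8 drops to a single bond. That makes two bonds formed and one broken in the same step. In the product as drawn, C1 is a methylene between O8 and the carbon with the amino and imine groups. O8 is an ether oxygen with single bonds to C1 and C7, C7 links O8 to C3, and C3 keeps its two methyl groups and one hydrogen. The formal charges on C1 and O8 are gone.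

For the numbers from here on, barriers are counted from the complex of the two partners; unless something else is named they are given in electronic energy, in the gas phase, at B3LYP-D3(BJ)/def2-SVP. In these notes, by bond order is meant the Wiberg bond order in the IAO basis, by charge the IAO charge.

The atoms to watch are H3, C1, C3 and C7. At 2% of the stretch of the path in which the bonds change the electronic energy at B3LYP-D3(BJ)/def2-SVP in the gas phase is 15.3 kcal/mol above the complex of the two partners, with C1-H3 at 1.88 Å (bond order 0.06), C3-C7 at 2.78 Å (0.04), C3-H3 at 1.09 Å (0.89).

Where does the transition state lie? The transition state comes at 35% of the stretch of the path in which the bonds change.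

How high is that saddle point? The calculation finds a 30.7 kcal/mol barrier in electronic energy above the complex of the two partners at B3LYP-D3(BJ)/def2-SVP in the gas phase. Right beside it stands a 27.8 kcal/mol barrier in electronic energy above the complex of the two partners at ωB97M-V/def2-TZVP//B3LYP-D3(BJ)/def2-SVP in the gas phase.

How much of the change in bond order has happened at the transition state? The three forming and breaking bonds have made 43% of their change in bond order at the transition state, on average: by that measure (under 40% early, over 60% late) it is central; where it lies on the way, in per cent of the stretch, is another measure. The path runs in one stage.

Now H3 again, with C1, C3 and C7. At 100% of the stretch of the path in which the bonds change the electronic energy at B3LYP-D3(BJ)/def2-SVP in the gas phase is 23.4 kcal/mol below the complex of the two partners, with C1-H3 at 1.09 Å (bond order 0.91), C3-C7 at 1.99 Å (0.87), C3-H3 at 2.14 Å (0.01).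

The point at 100% of that stretch is not the path's end: its energy stands 40.8 kcal/mol above the minimum at the product end of the path. The calculation gives a -64.2 kcal/mol reaction energy in electronic energy between the minima at the two ends of the path at B3LYP-D3(BJ)/def2-SVP in the gas phase. With the geometries unchanged, a better level, ωB97M-V/def2-TZVP, gives this step a reaction energy of -76.0 kcal/mol.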